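Here is today's problem. Take the reaction `C[C@H]1N[C@H:3]1[C@H:7]1CO1>>C[C@H]1N/[C:3]1=[C:7]1/CO1.[H][H]`, in which the reactant gives up two hydrogen atoms as a hydrogen molecule. How high is the barrier, and which of the two breaking carbon-hydrogen bonds, if either, is further along at the transition state? For the convention, what follows is electronic energy with zero-point energy at B97-D3/def2-mSVP in the gas phase wherever nothing else is named, with each barrier counted from the reactant as the data set optimised it. The energies at B97-D3/def2-mSVP are those of the data set of Grambow, Pattanaik and Green; the set checked that the motion of the imaginary mode fits the bonds that change and reports no path followed down from the saddle point; bond orders, charges and any energy named at B3LYP-D3(BJ)/def2-SVP are ours, on the data set's geometries.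

Now the solution, and you begin with the structures. The reactant `C[C@H]1N[C@H:3]1[C@H:7]1CO1` holds two three-membered rings, one with a nitrogen and one with an oxygen, joined by the single bond C3-C7. C3 belongs to the nitrogen ring and bears H3. C7 belongs to the oxygen ring and bears H7. What has changed in the product `C[C@H]1N/[C:3]1=[C:7]1/CO1`? Both hydrogens are gone from their carbons, and both rings are still there. So C3-H3 breaks and C7-H7 breaks, H3-H7 forms, and C3-C7 rises to a double bond.

Which atoms take part at the saddle point? You count C3, C7, H7 and H3, and they form a ring of four atoms.

How stretched are the bonds there? The reactant has a C3-H3 distance of 1.09 Å in the reactant as the data set optimised it and a C7-H7 distance of 1.10 Å. At the saddle point the calculation gives 0.96 Å for H3-H7 and 1.59 Å for C3-H3 and 1.58 Å for C7-H7 at the transition state. For the hydrogen molecule the calculation gives an H3-H7 distance of 0.75 Å in the products as the data set optimised them together.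

Lengths are one measure, and bond orders are another. A word on terms: by bond order is meant the Wiberg bond order in the IAO basis, by charge the IAO charge, at B3LYP-D3(BJ)/def2-SVP on the data set's geometries. How far has each bond come? On the two bonds to carbon, C3-H3 has made 60% of its change in bond order at the transition state, and C7-H7 has made 59% of its change in bond order. On the bond between the hydrogens, H3-H7 has made 48% of its change in bond order. And the bond between the carbons? The calculation gives C3-C7 with a bond order of 1.34.

Does one of the two carbon-hydrogen bonds stand apart from the other? The calculation says that at the transition state, C3-H3 and C7-H7 are about equally far along. Where does the saddle point stand between the two sides? By the calculation, on average the three forming and breaking bonds stand at 56% of their change in bond order at the transition state, and this is a central transition state.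

That leaves the energies. How high is the climb? The calculation gives a barrier of 90.8 kcal/mol in electronic energy with zero-point energy at B97-D3/def2-mSVP in the gas phase (above the reactant as the data set optimised it). What does the step cost overall? It comes out as a reaction energy of 39.8 kcal/mol in electronic energy with zero-point energy at B97-D3/def2-mSVP in the gas phase (between the two sides as the data set optimised them). And the way back, with the hydrogen molecule adding to the double bond? For that the calculation gives a reverse barrier of 51.1 kcal/mol in electronic energy with zero-point energy at B97-D3/def2-mSVP in the gas phase (above the products as the data set optimised them together, as one complex).

In short: a barrier of 90.8 kcal/mol in electronic energy with zero-point energy at B97-D3/def2-mSVP in the gas phase (above the reactant as the data set optimised it); C3-H3 and C7-H7 equally far along at the transition state.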